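The problem as it is set: for the fragmentation `[H]/N=[C:2](/[CH3:3])[CH2:4][C:5](N)=O>>N=[C:2]=[CH2:4].N[C:5](=O)[CH3:3]`, how high is the barrier, and what is the reaction energy? The convention for the answer is this: the level is B3LYP-D3/TZVP in the gas phase and the energies are given in electronic energy, unless something else is named; a barrier is counted from the reactant as the data set optimised it on its own. The RGD1 data set reports no path followed from this saddle point at a DFT level; it assigned the saddle point to this reaction with a trained classifier; the energies, at B3LYP-D3/TZVP, are the set's own, and the bond orders and charges are ours, at B3LYP-D3(BJ)/def2-SVP on the set's geometries.

The solution begins with the drawn structures. In the reactant, the imine carbon C2 carries the methyl carbon C3 and the methylene carbon C4, and C4 is bonded to the amide carbon C5. On the product side there are two molecules, `[CH2:4]=[C:2]=N` and `[CH3:3][C:5](N)=O`. In the second of them C5 carries C3. Between the two pictures, then, C3-C5 forms, C4-C5 breaks and C3-C2 breaks, while C4-C2 rises to a double bond. The four reacting atoms C2, C3, C5 and C4 form a ring of four atoms at the transition state, and a methyl group changes its carbon partner across that ring.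

What kind of saddle point does this imply, and how costly is it? The forecaster reasoned that a methyl group is a poor migrating group, since it has no lone pair and no pi system with which to bridge two carbons. It pictured a four-centre array in which two carbon-carbon bonds are partly broken and one is partly made. The forecaster judged that the amide group would give limited help, because the amide carbon should be a poor electrophile. It thought that the cumulene product would offer little stabilisation either. A very high barrier was therefore expected, of the kind the forecaster associated with alkyl-shift fragmentations. For the geometry, the forecaster expected the new bond to the methyl carbon to be partially made and the bond from the amide carbon to the methylene carbon to be stretched to a comparable degree. It reasoned that the breaking bond should be the shorter of the two, because the amide carbon would keep its hold until the methyl group was close.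

The geometry comes next. The calculation places the three forming and breaking bonds at 1.94 Å for C3-C5 and 1.60 Å for C4-C5 and 2.41 Å for C3-C2 at the transition state. On the forming bond: the forecast of 2.10 Å for C3-C5 is 0.16 Å longer than the calculated value. On the bond between the methylene and amide carbons: the forecast of 2.05 Å for C4-C5 is 0.45 Å longer than the calculated value.

How far has each bond changed at the saddle point? A note on definitions belongs here: charges are IAO charges and bond orders are Wiberg bond orders in the IAO basis, at B3LYP-D3(BJ)/def2-SVP on the data set's geometries. By that measure, C3-C5 has made 56% of its change in bond order at the transition state, and C4-C5 has made 16% of its change in bond order. For the methyl carbon and its original partner, C3-C2 has made 83% of its change in bond order. The comparison of the two breaking bonds is explicit: the bond order of C3-C2 at the transition state, 0.17, is smaller than that of C4-C5, 0.79. The calculation also gives a bond order of 1.13 for C4-C2 at the transition state and a synchronicity of 0.66 at the transition state. As to the position of the saddle point between the two sides, on average the three forming and breaking bonds stand at 52% of their change in bond order at the transition state, and this is a central transition state. The charges at the migrating carbon and at the carbon that receives it are a charge of -0.59 e on C3 at the transition state and a charge of 0.42 e on C5.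

With the shape of the saddle point described, the energies can be given. The calculation gives a 107.8 kcal/mol barrier in electronic energy at B3LYP-D3/TZVP in the gas phase (above the reactant as the data set optimised it on its own). On the barrier: the blind forecast of 72.0 kcal/mol for the barrier in electronic energy at B3LYP-D3/TZVP in the gas phase (above the reactant as the data set optimised it on its own) lies 35.8 kcal/mol under the calculated value. For the two product molecules the calculation gives a reaction energy in electronic energy at B3LYP-D3/TZVP in the gas phase (between the molecules of the two sides, each as the data set optimised it on its own) that comes to 30.3 kcal/mol. The back reaction has a 77.5 kcal/mol reverse barrier in electronic energy at B3LYP-D3/TZVP in the gas phase (above the separate products, each as the data set optimised it on its own).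

The answer: a barrier of 107.8 kcal/mol in electronic energy at B3LYP-D3/TZVP in the gas phase (above the reactant as the data set optimised it on its own); a reaction energy of 30.3 kcal/mol in electronic energy at B3LYP-D3/TZVP in the gas phase (between the molecules of the two sides, each as the data set optimised it on its own).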